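`CC(=O)c1ccc([C:5]#[CH:2])cc1.C[S:3][OH:1]>>CC(=O)c1ccc(/[CH:5]=[CH:2]/[S@@:3](C)=[O:1])cc1`

`FC(F)(F)[C:5]#[CH:2].C[S:3][OH:1]>>C[S@@:3](/[CH:2]=[CH:5]/C(F)(F)F)=[O:1]`

Read from left to right, both reactions drawn here are of one class: each is a syn addition of a sulfenic acid to an alkyne over five centres, giving the vinyl sulfoxide.

One group is all that separates these two reactions: the substituent on C5 of the alkyne. The 4-acetylphenyl member carries a benzene ring there, with an acetyl group at the ring position opposite C5; the trifluoromethyl member carries a carbon with three fluorines on it. Each alkyne is terminal: C5 and C2 are joined by a triple bond, and C2 bears a hydrogen of its own. The partner is the same in both reactions, a sulfenic acid with a methyl group on S3, S3 joined to O1, and O1 bearing the hydrogen H1. In both reactions C5-H1 forms, C2-S3 forms, and O1-H1 breaks. The changed group sits directly on C5, an atom that gains a bond, and right next to C2, the other alkyne carbon that gains one. In each product C5-C2 is drawn as a double bond, with C5 holding the changed group and the former H1, and C2 holding its own hydrogen and S3. The sulfur keeps its methyl group, its link to oxygen is drawn double, and each product is a vinyl sulfoxide.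

Which barrier is the lower is said only for gaps over 1.0 kcal/mol; a barrier means, for both members, the height above the separated molecules; every barrier below is computed at B3LYP-D3(BJ)/def2-SVP in the gas phase; both kinds of energy are computed on one set of geometries, optimised at B3LYP-D3(BJ)/def2-SVP, with the harmonic frequencies from there; for the free energies every molecule counts as an ideal gas at 1 atm and 298.15 K; the free energy, unlike the electronic energy, counts that two separate molecules give up free motion to reach one saddle point.

In electronic energy one finds a barrier of 9.2 kcal/mol for the 4-acetylphenyl member and of 3.3 kcal/mol for the trifluoromethyl member: the two lie 5.9 kcal/mol apart, and the trifluoromethyl member has the lower barrier.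

In free energy the barrier is 19.3 kcal/mol for the 4-acetylphenyl member and 14.1 kcal/mol for the trifluoromethyl member, a gap of 5.2 kcal/mol with the trifluoromethyl member as the lower.

With the change of the kind of energy the 4-acetylphenyl member's barrier moves by +10.1 kcal/mol and the trifluoromethyl member's by +10.8 kcal/mol; the gap, the trifluoromethyl member's barrier less the 4-acetylphenyl member's, goes from -5.9 kcal/mol to -5.2 kcal/mol: a move of 0.7 kcal/mol.

Among 274 counted pairs that 197 reactions of the class form, by size, the median move is 10.3 kcal/mol for a barrier and 0.3 kcal/mol for a gap, and eight gaps of ten move by 0.7 kcal/mol or less; counted over the 119 pairs whose gap is called in electronic energy: the same order in free energy in 101, the other order in none, too close to call in 18; the count takes in this pair too.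

When a further pair of the class is taken up, the gap in free energy is estimated as the gap in electronic energy, plus or minus 0.7 kcal/mol in eight cases of ten; a barrier by itself moves by 10.3 kcal/mol in the median, at least twice as far as a gap (0.3 kcal/mol); none of these numbers says how accurate the harmonic treatment is.

Here the gap moves by 0.7 kcal/mol, which is within the allowance of 0.7 kcal/mol; the trifluoromethyl member has the lower barrier in electronic energy and in free energy alike: the order holds.

How often such an estimate holds was counted on some computed cases of the class; for further cases it may hold less often.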